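Look at the two molecules as drawn, and start with what sits on the reacting atoms. In `[CH2:8]=[CH:4]C` the double bond joins C4, which carries a methyl group, to C8, a methylene end. In `OC[NH:7][OH:5]` the nitrogen N7 carries a hydroxymethyl group and the hydrogen H7, and it is bonded to O5, which carries the hydrogen H5.

What has to happen? Each of those two hydrogens moves over to a carbon of the double bond: N7-H7 and O5-H5 break, while C4-H7 and C8-H5 form. C4-C8 drops to a single bond, N7-O5 rises to a double bond, and you are left with `C[CH2:4][CH3:8]` and `[O:5]=[N:7]CO`. At the saddle point C4, H7, N7, O5, H5 and C8 form a ring of six atoms.

Where do the structures come from? The saddle point and the minima on both sides were optimised at B3LYP-D3(BJ)/def2-SVP, in the gas phase, and every other level you meet here is a single point on those geometries. Two questions are open. How high is the barrier, and how far does that number differ from level to level? And what is the reaction energy at each level?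

For the energies, barriers are counted from the separated molecules; unless something else is named they are given in electronic energy, in the gas phase, at B3LYP-D3(BJ)/def2-SVP. Start at the geometry's own level, where the calculation puts the step at a 28.1 kcal/mol barrier in electronic energy above the separated molecules at B3LYP-D3(BJ)/def2-SVP in the gas phase. Beside it stands a reaction energy of -0.9 kcal/mol in electronic energy between the separate, relaxed molecules of the two sides at B3LYP-D3(BJ)/def2-SVP in the gas phase.

Now take the dispersion term away. On the same geometries you now have a 33.6 kcal/mol barrier in electronic energy above the separated molecules at B3LYP/def2-SVP//B3LYP-D3(BJ)/def2-SVP in the gas phase. For the two sides of the step you get a reaction energy of -0.8 kcal/mol in electronic energy between the separate, relaxed molecules of the two sides at B3LYP/def2-SVP//B3LYP-D3(BJ)/def2-SVP in the gas phase. What does the dispersion term amount to in this barrier? At B3LYP-D3(BJ)/def2-SVP, in electronic energy, the D3(BJ) dispersion term lowers the barrier, counted from the separated molecules, by 5.6 kcal/mol.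

One level remains, with another functional and another basis set. On those geometries it yields a 42.6 kcal/mol barrier in electronic energy above the separated molecules at M06-2X/def2-TZVP//B3LYP-D3(BJ)/def2-SVP in the gas phase. The reaction energy comes out as a reaction energy of 4.0 kcal/mol in electronic energy between the separate, relaxed molecules of the two sides at M06-2X/def2-TZVP//B3LYP-D3(BJ)/def2-SVP in the gas phase. And set against the geometry's own level? Going from B3LYP-D3(BJ)/def2-SVP to M06-2X/def2-TZVP//B3LYP-D3(BJ)/def2-SVP, in electronic energy in the gas phase, raises the barrier, counted from the separated molecules, by 14.5 kcal/mol.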